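I start with what is drawn. The dipole is `C=C[C:1]#[N+:5][O-:4]`: a vinyl group sits on C1, then come N5 and O4, which carries the negative formal charge. The alkene is `[CH2:9]=[C:2](CO)C(=O)OC`. Its C2 carries an ester group and a hydroxymethyl group. Its C9 is a plain methylene end. In the product `C=C[C:1]1=[N:5][O:4][C@@:2](CO)(C(=O)OC)[CH2:9]1` a ring of five atoms has closed. C1-C9 forms. O4-C2 forms. C9-C2 drops to a single bond, and C1-N5 drops from a triple to a double bond. The reacting atoms make a ring of five atoms at the saddle point, with the ester carbonyl group s-cis to the reacting C9-C2 double bond.

How high is the climb, judged from the structures alone? The forecaster reasoned that the ester group should help bonding between C1 and C9. It thought that the two groups on C2 and the quaternary centre growing there would add to the cost. The forecaster expected the energy release to be strong, since two sigma bonds would replace two pi bonds and the dipolar character would be lost. It reasoned that lost conjugation between alkene and ester should take some of that release back.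

Now I need a convention: barriers are counted from the separated molecules; unless something else is named they are given in electronic energy, in the gas phase, at ωB97M-V/def2-TZVP//B3LYP-D3(BJ)/def2-SVP. The saddle point shows a barrier in electronic energy above the separated molecules at ωB97M-V/def2-TZVP//B3LYP-D3(BJ)/def2-SVP in the gas phase that comes to 9.6 kcal/mol. On the climb: the blind forecast of 13.5 kcal/mol for the barrier in electronic energy above the separated molecules at ωB97M-V/def2-TZVP//B3LYP-D3(BJ)/def2-SVP in the gas phase was 3.9 kcal/mol too high. For the whole step I find a -51.3 kcal/mol reaction energy in electronic energy between the separate, relaxed molecules of the two sides at ωB97M-V/def2-TZVP//B3LYP-D3(BJ)/def2-SVP in the gas phase. The blind forecast of -41.0 kcal/mol for the reaction energy in electronic energy between the separate, relaxed molecules of the two sides at ωB97M-V/def2-TZVP//B3LYP-D3(BJ)/def2-SVP in the gas phase was 10.3 kcal/mol too high.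

That was one kind of energy. I go through the others in turn. Zero-point energy comes next: going from electronic energy to electronic energy with zero-point energy at B3LYP-D3(BJ)/def2-SVP in the gas phase moves the barrier, counted from the separated molecules, by 0.7 kcal/mol, which counts as about the same. Then enthalpy: going from electronic energy to enthalpy at B3LYP-D3(BJ)/def2-SVP in the gas phase moves the barrier, counted from the separated molecules, by 0.3 kcal/mol, which counts as about the same. Then free energy, where going from electronic energy to free energy (harmonic, 1 atm) at B3LYP-D3(BJ)/def2-SVP in the gas phase raises the barrier, counted from the separated molecules, by 13.2 kcal/mol. The same saddle point now has a barrier in free energy (harmonic, 1 atm) above the separated molecules at ωB97M-V/def2-TZVP//B3LYP-D3(BJ)/def2-SVP in the gas phase that comes to 22.8 kcal/mol. With the low modes treated differently, I get a barrier in free energy (low modes after Grimme, 1 atm) above the separated molecules at ωB97M-V/def2-TZVP//B3LYP-D3(BJ)/def2-SVP in the gas phase that comes to 23.5 kcal/mol. One choice remains. The standard state of a free energy for dissolved species is the reference concentration, one mole per litre, at which every species is counted. With that choice the calculation gives a barrier in free energy (harmonic, 1 M) above the separated molecules at ωB97M-V/def2-TZVP//B3LYP-D3(BJ)/def2-SVP in the gas phase that comes to 20.9 kcal/mol.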